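Start with what the drawing tells you about the groups on the reacting atoms. In `COB(OC)/[CH:2]=[CH:7]/[CH:3]=[CH2:6]` the dimethoxyboryl group sits on C2, at one end of the four-carbon chain, and the other end, C6, is a methylene end. In `FC(F)[CH:9]=[O:4]` the difluoromethyl group sits on C9, and C9 is double-bonded to O4. Written out, the step runs `COB(OC)/[CH:2]=[CH:7]/[CH:3]=[CH2:6].FC(F)[CH:9]=[O:4]>>COB(OC)[C@H:2]1[CH:7]=[CH:3][CH2:6][C@H:9](C(F)F)[O:4]1`. Which bonds must form? Two: C6-C9 forms and C2-O4 forms, so C2, C7, C3, C6, C9 and O4 make up a six-membered ring in the product. What happens to the old bonds? C9-O4, C7-C2 and C6-C3 each drop to a single bond, and C3-C7 rises to a double bond. As drawn, from left to right, this step is a hetero-Diels-Alder reaction of a diene with a heterodienophile.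

The transition state is exo, and its reacting atoms form a ring of six atoms. The saddle point and the minima on both sides were optimised at B3LYP-D3(BJ)/def2-SVP, and each other level you meet here is a single point on those geometries. So two questions are open for you. How high is the barrier at the geometry's own level? How far does the number differ from level to level?

Unless the sentence names something else, read every energy as electronic energy at B3LYP-D3(BJ)/def2-SVP in the gas phase and every barrier as measured from the separated molecules. For the climb to the saddle point, the calculation gives a 10.1 kcal/mol barrier in electronic energy above the separated molecules at B3LYP-D3(BJ)/def2-SVP in the gas phase. The whole step comes out with a -30.5 kcal/mol reaction energy in electronic energy between the separate, relaxed molecules of the two sides at B3LYP-D3(BJ)/def2-SVP in the gas phase.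

Next, keep the geometries and swap only the basis set. What do you get? This single point yields a 16.7 kcal/mol barrier in electronic energy above the separated molecules at B3LYP-D3(BJ)/def2-TZVP//B3LYP-D3(BJ)/def2-SVP in the gas phase. For the whole step it has a -20.8 kcal/mol reaction energy in electronic energy between the separate, relaxed molecules of the two sides at B3LYP-D3(BJ)/def2-TZVP//B3LYP-D3(BJ)/def2-SVP in the gas phase. In electronic energy in the gas phase, the change from B3LYP-D3(BJ)/def2-SVP to B3LYP-D3(BJ)/def2-TZVP//B3LYP-D3(BJ)/def2-SVP raises the barrier, counted from the separated molecules, by 6.6 kcal/mol.

Now swap both the functional and the basis set. The next single point yields a 17.7 kcal/mol barrier in electronic energy above the separated molecules at B3LYP/6-31G(d)//B3LYP-D3(BJ)/def2-SVP in the gas phase. Its figure for the whole step is a -21.9 kcal/mol reaction energy in electronic energy between the separate, relaxed molecules of the two sides at B3LYP/6-31G(d)//B3LYP-D3(BJ)/def2-SVP in the gas phase. In electronic energy in the gas phase, the change from B3LYP-D3(BJ)/def2-SVP to B3LYP/6-31G(d)//B3LYP-D3(BJ)/def2-SVP raises the barrier, counted from the separated molecules, by 7.6 kcal/mol.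

One further functional remains, on the basis set of the first single point. What does it give? The climb comes out as an 18.1 kcal/mol barrier in electronic energy above the separated molecules at M06-2X/def2-TZVP//B3LYP-D3(BJ)/def2-SVP in the gas phase. The whole step stands at a -30.1 kcal/mol reaction energy in electronic energy between the separate, relaxed molecules of the two sides at M06-2X/def2-TZVP//B3LYP-D3(BJ)/def2-SVP in the gas phase. In electronic energy in the gas phase, the change from B3LYP-D3(BJ)/def2-SVP to M06-2X/def2-TZVP//B3LYP-D3(BJ)/def2-SVP raises the barrier, counted from the separated molecules, by 8.0 kcal/mol.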